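Student: What would somebody expect on seeing only the drawn structures of this addition, and how high does the barrier come out?

The forecaster thought at once of a charge-separated molecule meeting an alcohol. The structures are these: partner A is `[H]/[N:3]=[NH+:1]\[N:2]=C(\C)[O-]`, which bears N1, N2 and N3, and partner B is `C[OH:4]`, which bears O4 and H4. The whole step, with its labels, is `C[OH:4].[H]/[N:3]=[NH+:1]\[N:2]=C(\C)[O-]>>CC(=O)[NH:2][NH:1][NH:3][O:4]C`. As drawn, N1 carries the positive formal charge, and the negative formal charge stands on the oxygen atom next to the methyl-bearing carbon. N3 is joined to N1 by a double bond, and N2 is joined to N1 on the other side. In the product the methoxy oxygen O4 is attached to N3, the former H4 stands on N2, and no formal charge remains anywhere.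

Now the reasoning. The forecaster reasoned that N3 should be the end that accepts electrons, since it stands right beside the cationic N1. It thought that N2 should be the basic end, since N2 would share in the negative charge. Methanol was thought to suit both ends, so that O4 would give to N3 while N2 would take up H4. The forecaster pictured these changes as happening in a single closed cycle, which it thought would avoid any costly open intermediate.

On the energy, the forecaster argued that a charge-separated reactant going to a neutral saturated product should release a great deal of energy. It reasoned further that attraction between the alcohol and the charges should help the two molecules on their way. The barrier was therefore expected to be low. The forecaster thought that the acetyl group would steady the negative charge at N2, and that this would make protonation there somewhat costlier, so that some barrier should remain.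

On the look of the saddle point, the forecaster inferred that so energy-releasing a step should have an early transition state. The bond from nitrogen to oxygen was expected to lead. The proton was expected to be only starting to leave O4, so that O4-H4 would be only a little stretched and N2-H4 would still be long.

Let us now go through what the calculation gives, beginning with geometry. The hydroxyl bond of the alcohol starts with O4-H4 measuring 0.98 Å at the reactant end of the path. The optimised saddle point has O4-H4 measuring 1.54 Å at the transition state. On that distance, the forecast of 1.10 Å for O4-H4 was 0.44 Å too short.

The other side of the proton's journey is its new bond to nitrogen. Here the saddle point shows N2-H4 measuring 1.11 Å, and the finished bond has N2-H4 measuring 1.02 Å at the product end of the path. The blind forecast of 1.50 Å for N2-H4 at the transition state was 0.39 Å too long.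

The bond between the two heavy atoms comes next. The computed structures show N3-O4 measuring 2.13 Å and N3-O4 measuring 1.45 Å at the product end of the path.

Lengths say where the atoms are; bond orders say how much bonding has changed. A word on definitions: bond orders are Wiberg bond orders in the IAO basis and charges are IAO charges, at B3LYP-D3(BJ)/def2-SVP. By that count, N2-H4 has made 72% of its change in bond order at the transition state, and O4-H4 has made 72% of its change in bond order. For the heavy-atom bond, N3-O4 has made 36% of its change in bond order. The forecast that this bond would lead does not hold: it lags behind the proton transfer. Over the whole set, the three forming and breaking bonds have made 60% of their change in bond order on average. As to where on the path the saddle point lies, the blind forecast that the transition state would be early does not hold: this is a central transition state.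

That leaves your question about the height. The convention comes before any energy: what follows is electronic energy at ωB97M-V/def2-TZVP on geometries from B3LYP-D3(BJ)/def2-SVP in the gas phase wherever nothing else is named, with each barrier counted from the separated molecules. It helps to split the cost between the two molecules, which the calculation does at the level of the geometries: the 17.4 kcal/mol of electronic energy to distort partner A, the 67.1 kcal/mol of electronic energy to distort partner B and the electronic interaction energy of -53.9 kcal/mol between them add up to the barrier of 30.6 kcal/mol in electronic energy above the separated molecules at B3LYP-D3(BJ)/def2-SVP in the gas phase. The refined energy on the same geometries yields a barrier in electronic energy above the separated molecules at ωB97M-V/def2-TZVP//B3LYP-D3(BJ)/def2-SVP in the gas phase that comes to 38.2 kcal/mol. Set against this number, the blind forecast of 10.0 kcal/mol for the barrier in electronic energy above the separated molecules at ωB97M-V/def2-TZVP//B3LYP-D3(BJ)/def2-SVP in the gas phase was 28.2 kcal/mol too low.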